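Start with me at the reactant end of the path, before any bond has started to change. You have two separate molecules there, and the reaction as drawn runs `[CH:9]#[N+:1][NH-:3].CC(C)/[CH:2]=[CH:6]/C>>CC(C)[C@@H:2]1[CH:9]=[N:1][NH:3][C@H:6]1C`. As drawn, from left to right, this step is a 1,3-dipolar cycloaddition of a nitrile imine to an alkene.

What do you see in the nitrile imine, `[CH:9]#[N+:1][NH-:3]`? It is a chain of three heavy atoms: C9, N1 and N3. C9 carries one hydrogen and is joined to N1 by a triple bond. N1 carries no hydrogen, bears the formal positive charge and is joined to N3 by a single bond. N3 carries one hydrogen and bears the formal negative charge. So the substituents on this partner are just those two hydrogens, one at each end of the chain.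

And the alkene, `CC(C)/[CH:2]=[CH:6]/C`? Its double bond joins C2 and C6. C2 carries one hydrogen and an isopropyl group. C6 carries one hydrogen and a methyl group. The two alkene carbons therefore bear different groups, and you need to keep track of which carbon goes with which end of the chain.

Which bonds have to change? Look at the labels on the right-hand side. C9-C2 forms, and N3-C6 forms: those are the two new bonds, and the drawing shows none breaking. C2-C6 drops to a single bond. C9-N1 drops to a double bond. N1 and N3 stay joined to each other.

What do you get from all this? The product `CC(C)[C@@H:2]1[CH:9]=[N:1][NH:3][C@H:6]1C` has a five-membered ring, which you can walk around as C2, C9, N1, N3, C6 and back to C2. It carries no formal charges. C9 keeps its hydrogen and N3 keeps its hydrogen. The isopropyl group now sits on C2, the ring neighbour of C9, and the methyl group sits on C6, the ring neighbour of N3. Both C2 and C6 are drawn as stereocentres.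

Between these two ends lies the saddle point, where the reacting atoms form a ring of five atoms. How far have the two forming bonds come there?

At B3LYP-D3(BJ)/def2-SVP in the gas phase: electronic energies, counted from the complex of the two partners; a bond's progress is the share made of its change in Wiberg bond order between the path's two ends. The barrier comes to 10.9 kcal/mol, the reaction energy to -58.2 kcal/mol. The saddle point in numbers: C9-C2 2.27 Å (bond order 0.28) and N3-C6 2.46 Å (bond order 0.21). The 273 steps of its class, computed alike, have a median of 23% for how far the two forming bonds have come at the saddle point, and eight of ten lie between 19% and 26%; here it is 25% on the mean: this step lies at the upper edge of that span, within a point of its end. These steps split at their median reaction energy, -56.0 kcal/mol: the more downhill half has its saddle points at a median of 22%, the other half at 25%: in this class the bonds have come less far at the saddle points of the more downhill steps; this step is of the more downhill half. Its class beside two others computed alike, in the order of their median reaction energies; each gives that median and the median of how far the bonds have come at the saddle points: this step's class, 273 steps: -56.0 kcal/mol, 23%; a transfer of two hydrogens from an amine borane to a carbonyl group, 97 steps: -15.3 kcal/mol, 38%; a [2+2] cycloreversion of a beta-lactone to a ketene and a carbonyl compound, 143 steps: +25.4 kcal/mol, 62%. A next step of this step's class has 4 points to allow for around the class's median: eight of ten or more of its steps keep within that; less far the more downhill that next step is.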